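On seeing `C=COCC(=C)COC` beside `C=C(CCC=O)COC`, the forecaster thought of a sigmatropic shift that would run through a cyclic transition state of six atoms. The labelled reaction is `COC[C:4]([CH2:1][O:9][CH:7]=[CH2:6])=[CH2:5]>>COC[C:4](=[CH2:1])[CH2:5][CH2:6][CH:7]=[O:9]`. As drawn, C6-C5 forms and O9-C1 breaks. In the same step C7-O9 rises to a double bond and C1-C4 rises to a double bond, while C6-C7 drops to a single bond and C4-C5 drops to a single bond. The methoxymethyl group stands on C4, the middle carbon of the allyl part, and the vinyl part carries no substituent.

The forecaster reasoned that a group at this middle position should disturb the geometry of the chair very little. It thought that the group would act as a mild donor, and it expected a slight acceleration over the unsubstituted parent. The forecaster argued that the allyl fragment would carry some positive character while the carbon-oxygen bond stretches. To the forecaster, the cost of organising the chair would add to the free energy of activation, and the barrier was guessed from these two considerations. The forecaster judged that the new aldehyde group should pull the step strongly toward the product. It inferred that the transition state would therefore lie on the early side. The forecaster pictured a carbon-oxygen bond that would be clearly stretched, and it expected the new carbon-carbon bond to be still long at that point.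

The optimised saddle point is a chair in which the reacting atoms C1, C4, C5, C6, C7 and O9 make up a ring of six atoms, and the path has a single stage. The breaking bond is taken up at the start of the path, where the calculation finds O9-C1 measuring 1.42 Å at the reactant end of the path. At the top of the path the structure has O9-C1 measuring 1.90 Å at the transition state. For this distance, the forecast of 1.92 Å for O9-C1 was 0.02 Å too long, which counts as a hit. The partner bond across the ring appears as C6-C5 measuring 2.34 Å, against C6-C5 measuring 1.55 Å at the product end of the path. The blind forecast of 2.20 Å for C6-C5 at the transition state was 0.14 Å too short, which counts as a hit.

Lengths alone leave open how far each bond has come, and a further measure is needed: by bond order is meant the Wiberg bond order in the IAO basis, by charge the IAO charge, at B3LYP-D3(BJ)/def2-SVP. The saddle point shows O9-C1 with a bond order of 0.46 at the transition state and C6-C5 with a bond order of 0.31. The four bonds that shift their order stand between single and double: C7-O9 with a bond order of 1.37, C1-C4 with a bond order of 1.35 and C6-C7 with a bond order of 1.54, and with them C4-C5 with a bond order of 1.52. In terms of progress, O9-C1 has made 51% of its change in bond order, whereas C6-C5 has made 32% of its change in bond order. The computed structure has a synchronicity of 0.77 at the transition state, and on average the two forming and breaking bonds stand at 42% of their change in bond order at the transition state. On the position along the path, the blind forecast that the transition state would be early does not hold: this is a central transition state.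

The energies remain, with one convention: unless something else is named, an energy here is a free energy (low modes after Grimme, 1 atm) at ωB97X-D/def2-SVP on geometries from B3LYP-D3(BJ)/def2-SVP in the gas phase, and a barrier is counted from the minimum at the reactant end of the path. The two ends of the path are separated by a reaction energy of -20.2 kcal/mol in free energy (low modes after Grimme, 1 atm) between the minima at the two ends of the path at ωB97X-D/def2-SVP//B3LYP-D3(BJ)/def2-SVP in the gas phase. The climb to the chair comes out as a 32.4 kcal/mol barrier in free energy (low modes after Grimme, 1 atm) above the minimum at the reactant end of the path at ωB97X-D/def2-SVP//B3LYP-D3(BJ)/def2-SVP in the gas phase. Regarding this height, the blind forecast of 26.0 kcal/mol for the barrier in free energy (low modes after Grimme, 1 atm) above the minimum at the reactant end of the path at ωB97X-D/def2-SVP//B3LYP-D3(BJ)/def2-SVP in the gas phase was 6.4 kcal/mol too low.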